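`COC[S@:2](=O)[O:7][CH2:9][CH:3]=[CH2:8]`

Start with the bonds: C8-S2 is the new bond and C9-O7 is the bond that is lost, as you see in `COC[S@:2](=O)[O:7][CH2:9][CH:3]=[CH2:8]>>COC[S@@:2](=O)([CH2:8][CH:3]=[CH2:9])=[O:7]`. As drawn, from left to right, this step is a [2,3] rearrangement of an allyl sulfinate to an allyl sulfone. Read the labels with me. On the left, S2 carries the methoxymethyl group, a terminal oxygen and O7, and O7 holds the allyl chain through C9. On the right, S2 is bonded to C8, the other end of that chain. C3-C9 rises to a double bond, C8-C3 drops to a single bond, and O7-S2 gains double-bond character. At the transition state the reacting atoms form a ring of five atoms.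

So what do you quote as the barrier of this saddle point? How high is it, and does the number move when you change the kind of energy? The level is ωB97M-V/def2-TZVP//B3LYP-D3(BJ)/def2-SVP in the gas phase and the energies are given in electronic energy, unless something else is named; a barrier is counted from the reactant at its lowest located minimum. In those terms the calculation gives a 34.6 kcal/mol barrier in electronic energy above the reactant at its lowest located minimum at ωB97M-V/def2-TZVP//B3LYP-D3(BJ)/def2-SVP in the gas phase.

Now walk through the kinds of energy in turn. What does zero-point energy do? Going from electronic energy to electronic energy with zero-point energy at B3LYP-D3(BJ)/def2-SVP in the gas phase lowers the barrier, counted from the reactant at its lowest located minimum, by 1.3 kcal/mol. You then read a 33.3 kcal/mol barrier in electronic energy with zero-point energy above the reactant at its lowest located minimum at ωB97M-V/def2-TZVP//B3LYP-D3(BJ)/def2-SVP in the gas phase. Next comes enthalpy. Going from electronic energy to enthalpy at B3LYP-D3(BJ)/def2-SVP in the gas phase lowers the barrier, counted from the reactant at its lowest located minimum, by 1.6 kcal/mol. For this saddle point you write a 33.0 kcal/mol barrier in enthalpy above the reactant at its lowest located minimum at ωB97M-V/def2-TZVP//B3LYP-D3(BJ)/def2-SVP in the gas phase.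

And free energy? The step carries a 34.0 kcal/mol barrier in free energy (harmonic, 1 atm) above the reactant at its lowest located minimum at ωB97M-V/def2-TZVP//B3LYP-D3(BJ)/def2-SVP in the gas phase. Going from electronic energy to free energy (harmonic, 1 atm) at B3LYP-D3(BJ)/def2-SVP in the gas phase moves the barrier, counted from the reactant at its lowest located minimum, by 0.6 kcal/mol, which counts as about the same. What about the treatment of low modes? Here you quote a 33.8 kcal/mol barrier in free energy (low modes after Grimme, 1 atm) above the reactant at its lowest located minimum at ωB97M-V/def2-TZVP//B3LYP-D3(BJ)/def2-SVP in the gas phase. Going from electronic energy to free energy (low modes after Grimme, 1 atm) at B3LYP-D3(BJ)/def2-SVP in the gas phase moves the barrier, counted from the reactant at its lowest located minimum, by 0.8 kcal/mol, which counts as about the same.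

One choice remains, the standard state. The standard state fixes the concentration or pressure at which every species is taken when its free energy is counted: for a dissolved species a fixed concentration, for a gas a fixed pressure. Does that choice move the number? The harmonic treatment gives a 34.0 kcal/mol barrier in free energy (harmonic, 1 M) above the reactant at its lowest located minimum at ωB97M-V/def2-TZVP//B3LYP-D3(BJ)/def2-SVP in the gas phase, and the treatment of low modes gives a 33.8 kcal/mol barrier in free energy (low modes after Grimme, 1 M) above the reactant at its lowest located minimum at ωB97M-V/def2-TZVP//B3LYP-D3(BJ)/def2-SVP in the gas phase.

Where does the step lead? The step has a reaction energy of 1.5 kcal/mol in electronic energy between the minima at the two ends of the path at B3LYP-D3(BJ)/def2-SVP in the gas phase. The step shows a reaction energy of -12.6 kcal/mol in electronic energy between the minima at the two ends of the path at ωB97M-V/def2-TZVP//B3LYP-D3(BJ)/def2-SVP in the gas phase.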